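Look at what sits on and next to the reacting atoms, and read it off this step as you go: `F[C:7]F.COC(=O)O[CH:2]=[C:9](C)C>>COC(=O)O[C@H:2]1[C:7](F)(F)[C:9]1(C)C`. As drawn, from left to right, this step is an addition of a singlet carbene to an alkene (cyclopropanation). What does the left side hold? You have two molecules there. In the first, C7 carries two fluorine atoms and nothing else. In the second, C2 and C9 are joined by the double bond. C2 bears one hydrogen and an oxygen atom, and that oxygen belongs to a methyl carbonate group. Beyond that oxygen stands the carbonyl carbon, which holds a second single-bonded oxygen with a methyl group on it. C9 bears two methyl groups and no hydrogen. And the right side? You have one molecule there, a cyclopropane that carries the methyl carbonate group, two fluorine atoms and two methyl groups. Which bonds are new on that side? C7-C2 forms and C7-C9 forms, both at the carbene carbon, and C2-C9 drops to a single bond. Which bonds are gone? None: no atom leaves its partner here. C2 is the one ring carbon drawn with a defined configuration. Electronic energies in the gas phase are used throughout; the geometries come from B3LYP-D3(BJ)/def2-SVP and stay the same at both levels; by reaction energy is meant the difference between the separate, relaxed molecules of the two sides. This step's reaction energy reads -50.1 kcal/mol at B3LYP-D3(BJ)/def2-SVP and -41.1 kcal/mol at B3LYP-D3(BJ)/def2-TZVP: a shift of +9.0 kcal/mol. Within the class, over 134 counted steps, the median shift is +9.4 kcal/mol and eight of ten fall between +8.7 kcal/mol and +10.1 kcal/mol; among those counted, this step lies inside that span. With a further step of this class in hand, the class's rule gives its reaction energy at B3LYP-D3(BJ)/def2-TZVP as the one at B3LYP-D3(BJ)/def2-SVP plus 9.4 kcal/mol, with a margin of 0.7 kcal/mol, as far as that span reaches from the median; such a margin covers the move from one level to the other and says nothing of the error left at the second. Worked on this step, -50.1 kcal/mol plus 9.4 kcal/mol makes -40.7 kcal/mol; the calculation at B3LYP-D3(BJ)/def2-TZVP has -41.1 kcal/mol, a gap of 0.4 kcal/mol, inside the margin.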